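`C[C:5](=[CH2:3])[C-:2](c1c(F)c(F)c(F)c(F)c1F)[N+:6](C)=[CH2:4]>>C[C:5]1=[C:2](c2c(F)c(F)c(F)c(F)c2F)[N:6](C)[CH2:4][CH2:3]1`

`CCC[C-:2]([C:5](C)=[CH2:3])[N+:6](C)=[CH2:4]>>CCC[C:2]1=[C:5](C)[CH2:3][CH2:4][N:6]1C`

As drawn, from left to right, either reaction is a 1,5-electrocyclisation of a C-vinyl azomethine ylide.

The single change between the two structures is the group on C2: the pentafluorophenyl member carries a benzene ring with five fluorine atoms there, and the propyl member carries a straight chain of three carbons. Each reactant is an open-chain ylide. C2 is drawn as a carbanion and is bonded to N6, which bears the positive charge, a methyl group and a double bond to the methylene carbon C4. On its other side, C2 is bonded to C5, which bears a methyl group and a double bond to the methylene carbon C3. The reacting chain therefore runs C3, C5, C2, N6, C4, with a methylene carbon at each end.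

The reactions make the same changes. C4-C3 forms, joining the two ends of the chain, and no bond breaks. C5-C3 drops to a single bond, N6-C4 drops to a single bond, and C2-C5 rises to a double bond. The changed group sits directly on C2, the middle atom of the chain, and each end of the new bond lies two atoms away from C2.

Each product is a neutral dihydropyrrole, a five-membered ring with one nitrogen atom. In it, N6 keeps its methyl group, C5 keeps its methyl group, and C2 keeps the group that differs between the members.

The numbers compared are electronic energies at B3LYP-D3(BJ)/def2-SVP; both media use one set of geometries, optimised in the gas phase; the zero of both barriers is the reactant at its lowest located minimum; a gap is called only where it is larger than 1.0 kcal/mol.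

In the gas phase, the pentafluorophenyl member has a barrier of 11.2 kcal/mol and the propyl member one of 8.8 kcal/mol: the two lie 2.4 kcal/mol apart, and the propyl member has the lower barrier.

In a conductor-like polarizable continuum model of toluene the barrier is 11.0 kcal/mol for the pentafluorophenyl member and 8.3 kcal/mol for the propyl member; the gap is 2.7 kcal/mol, and the lower barrier is the propyl member's.

With the change of medium the pentafluorophenyl member's barrier moves by -0.2 kcal/mol and the propyl member's by -0.5 kcal/mol; the gap between the two, counted as the propyl member's barrier less the pentafluorophenyl member's, changes from -2.4 kcal/mol to -2.7 kcal/mol, by 0.3 kcal/mol.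

Among 141 counted pairs that 99 reactions of the class form, 0.2 kcal/mol is the median size of a barrier's move and 0.2 kcal/mol that of a gap's; eight of ten gaps move by 0.5 kcal/mol or less; 72 of the pairs have a gap that is called in the gas phase: in the conductor-like model of toluene the order is kept in 62 of these, turned round in none and too close to call in 10; this pair is one of those counted.

Should a further pair of this class come up, the estimate of the gap in the conductor-like model of toluene is the gap in the gas phase, to within 0.5 kcal/mol in eight cases of ten; the barriers themselves move no further in this class: 0.2 kcal/mol in the median against 0.2 kcal/mol; the 0.5 kcal/mol comes from the spread of the gaps' moves and says nothing of the error of the continuum model.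

Worked on this pair: a move of 0.3 kcal/mol, within the allowance of 0.5 kcal/mol; the order of the two holds, with the propyl member the lower in the gas phase as in the conductor-like model of toluene.

How often such an estimate holds was counted on some computed cases of the class; for further cases it may hold less often.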